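A: An aryl bromide with a butyl group on its ring nitrogen meets a copper complex: `CCCCN1COc2cc[c:3]([Br:2])cc2C1.[Cu:5]<-1([N:4]2C(CCC2)=[O:1])<-[NH](CC[NH:6]1C)C>>[Cu:5]<-1([Br:2])(<-[NH](C)CC[NH:6]1C)([c:3]1cc2CN(COc2cc1)CCCC)[N:4]1CCCC1=[O:1]`.

B: As the drawing has it, Cu5-C3 and Cu5-Br2 form, and C3-Br2 breaks.

A: In kind, the step is an oxidative addition of an aryl halide to a neutral copper complex.

B: What sits on the metal?

A: The ligands on Cu5 at the start include dimethylethylenediamine and a deprotonated pyrrolidinone. The two drawn molecules lie together as one complex at the start.

B: And the aryl bromide?

A: The aryl halide is not yet bound to Cu5 at the start, and its approach is part of the climb.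

B: Where do the structures and energies come from?

A: Both energies and geometries were computed with the neural network potential OrbMol v2.

B: What about the electrons?

A: All three points were computed with paired spins, as a singlet.

B: The forecaster had the drawing, the kind of step, the method and a note on the starting form, but no number. The forecaster took Cu5 for an electron-rich monovalent centre, pushed by the anionic amidate nitrogen N4 and the chelating diamine, yet it judged that copper held its filled shell tightly and that the trivalent state came at a cost. It read the aryl bromide as a poor partner, for the ring oxygen para to C3 fed the ring and weakened the carbon-bromine antibonding orbital as an acceptor. The remote butyl-bearing ring, it thought, added only dispersion contact to the starting adduct. It reckoned that the metal had to bend its arrangement to open a site, with nothing around the molecule in the gas phase to stabilise the charge as bromide departed, and it settled on a high barrier. The crowded trivalent product, it reasoned, lay clearly uphill, the new bonds from Cu5 to C3 and Br2 not fully repaying the broken one. From so uphill a step it pictured a late saddle point, with the bond from Cu5 to C3 almost formed and C3-Br2 well stretched.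

A: How do the bonds come out?

B: C3-Br2 goes from 1.90 Å through 2.22 Å in the transition structure to 3.09 Å. At the transition state Cu5-C3 is 2.05 Å, at the end 1.91 Å. Cu5-Br2 moves from 2.38 Å at the transition state to 2.36 Å at the end. At the saddle point Cu5-N4 is 1.98 Å, at the end 1.90 Å.

A: And the angles?

B: At the saddle point the angle C3-Cu5-Br2 is 60°, at the end 92°. The angle N4-Cu5-C3 moves from 99° in the transition state to 83° at the end.

A: The forecast of 2.00 Å for Cu5-C3 in the transition structure came out 0.05 Å too short, and the forecast of 2.25 Å for C3-Br2 at the transition state came out 0.03 Å too long.

B: OrbMol v2 was fitted to ωB97M-V/def2-TZVPD; a small network taught at that level on similar steps corrected its electronic energies.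

A: What of H6, on a diamine nitrogen, and the carbonyl oxygen O1?

B: The contact H6···O1 reads 1.8 Å at the saddle, against 1.9 Å at the start and 2.0 Å at the end.

A: Counting starts at the starting minimum, in gas-phase electronic energy.

B: The climb comes to an activation barrier of 14.7 kcal/mol.

A: The barrier is counted from one conformer and arrangement of the partners, and a lower one may exist.

B: The end lies 8.8 kcal/mol above the start. The end sits behind an activation barrier of 5.9 kcal/mol for the way back.

A: The guess for the barrier, 31.0 kcal/mol, proved 16.3 kcal/mol too high.

B: On end minus start the forecaster named 18.0 kcal/mol, which is 9.2 kcal/mol too high.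

A: Just this one step of the cycle was calculated. One nitrogen of the chelating ligand is held only loosely by copper once this step has ended.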